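In `C[C@@:1]12C[C@H](C(=O)C(F)(F)F)[C@@H:9]([CH:8]=[N:2]1)[N:6]=[N:3]2>>C[C:1]1=[N:2][CH:8]=[CH:9][C@@H](C(=O)C(F)(F)F)C1.[N:6]#[N:3]`, the bonds that have to break are C1-N3 and N6-C9, and no bond forms between atoms that were apart. The other four changes are changes of order between atoms already joined. C1-N2 rises to a double bond, C9-C8 rises to a double bond, C8-N2 drops to a single bond, and the N3-N6 double bond of the reactant becomes the triple bond of dinitrogen.

The reactant is a bicycle with C1 and C9 as its bridgeheads, and C1 carries the methyl group. Three bridges link these two atoms: N3 with N6, N2 with C8, and a pair of carbons, one a methylene carbon and the other the carbon that bears the trifluoroacetyl group. Loss of the bridge of N3 and N6 leaves a six-membered ring, made up of C1, N2, C8, C9 and that pair of carbons.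

The step drawn here, read from left to right, is a retro-Diels-Alder loss of dinitrogen from the bicyclic adduct of an azine and an alkene.

The saddle point and the minima on both sides were optimised at B3LYP-D3(BJ)/def2-SVP, and each other level in this discussion is a single point on those geometries. How high is the barrier at the geometry's own level? What does each of the other levels give for this saddle point, and how far does each number stand from the first?

Energies are given in electronic energy at B3LYP-D3(BJ)/def2-SVP in the gas phase, unless something else is named, and a barrier is counted from the reactant at its lowest located minimum. The optimised saddle point comes out with a barrier of 6.7 kcal/mol in electronic energy above the reactant at its lowest located minimum at B3LYP-D3(BJ)/def2-SVP in the gas phase. A single point on those geometries returns a barrier of 8.9 kcal/mol in electronic energy above the reactant at its lowest located minimum at M06-2X/6-311+G(d,p)//B3LYP-D3(BJ)/def2-SVP in the gas phase. The next level gives a barrier of 10.1 kcal/mol in electronic energy above the reactant at its lowest located minimum at ωB97M-V/def2-TZVP//B3LYP-D3(BJ)/def2-SVP in the gas phase. The third of these single points yields a barrier of 11.3 kcal/mol in electronic energy above the reactant at its lowest located minimum at ωB97X-D/def2-SVP//B3LYP-D3(BJ)/def2-SVP in the gas phase.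

Now the step as a whole, from the bicycle to the six-membered ring and dinitrogen. The calculation puts it at a reaction energy of -34.2 kcal/mol in electronic energy between the separate, relaxed molecules of the two sides at B3LYP-D3(BJ)/def2-SVP in the gas phase. The single points, in the same order, begin with a reaction energy of -37.8 kcal/mol in electronic energy between the separate, relaxed molecules of the two sides at M06-2X/6-311+G(d,p)//B3LYP-D3(BJ)/def2-SVP in the gas phase. Next comes a reaction energy of -37.4 kcal/mol in electronic energy between the separate, relaxed molecules of the two sides at ωB97M-V/def2-TZVP//B3LYP-D3(BJ)/def2-SVP in the gas phase. The series closes with a reaction energy of -32.6 kcal/mol in electronic energy between the separate, relaxed molecules of the two sides at ωB97X-D/def2-SVP//B3LYP-D3(BJ)/def2-SVP in the gas phase.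

What remains is the shift of each barrier against the geometry's own level, taken in the same order. Here, going from B3LYP-D3(BJ)/def2-SVP to M06-2X/6-311+G(d,p)//B3LYP-D3(BJ)/def2-SVP, in electronic energy in the gas phase, raises the barrier, counted from the reactant at its lowest located minimum, by 2.2 kcal/mol. Next, going from B3LYP-D3(BJ)/def2-SVP to ωB97M-V/def2-TZVP//B3LYP-D3(BJ)/def2-SVP, in electronic energy in the gas phase, raises the barrier, counted from the reactant at its lowest located minimum, by 3.4 kcal/mol. For the third single point, going from B3LYP-D3(BJ)/def2-SVP to ωB97X-D/def2-SVP//B3LYP-D3(BJ)/def2-SVP, in electronic energy in the gas phase, raises the barrier, counted from the reactant at its lowest located minimum, by 4.6 kcal/mol.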